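`COC[N:7]=[N+:4]=[N-:5].C[C:3](C=O)=[CH2:8]`

What barrier does this azide face on its way onto this alkene, and how much does that number depend on the level of theory?

Start with the ring of five reacting atoms at the saddle point: N7, N4, N5, C3 and C8, in the reaction `COC[N:7]=[N+:4]=[N-:5].C[C:3](C=O)=[CH2:8]>>COC[N:7]1[N:4]=[N:5][C@:3](C)(C=O)[CH2:8]1`. As drawn, from left to right, this step is a 1,3-dipolar cycloaddition of an azide to an alkene.

Read the two molecules one at a time. The azide `COC[N:7]=[N+:4]=[N-:5]` offers the chain N7, N4, N5, and N7 carries the methoxymethyl group. The alkene `[CH2:8]=[C:3](C)C=O` offers its double bond C8-C3: C8 is the methylene end, and C3 carries a methyl group and the carbonyl group. Two bonds form, N7-C8 and N5-C3, and they join the ends of the chain to the ends of the double bond. C8-C3 drops to a single bond. N7-N4 drops to a single bond as well. In the product `COC[N:7]1[CH2:8][C@@:3](C)(C=O)[N:5]=[N:4]1`, C3 still carries its methyl and carbonyl groups and is now bonded to N5. At the saddle point the carbonyl group on C3 is s-cis, its oxygen on the same side of its bond to C3 as the double bond C8-C3.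

The saddle point and the minima on both sides were optimised at B3LYP-D3(BJ)/def2-SVP in the gas phase. Every other level here is a single point on those geometries. So two questions are open for each level: how high is the barrier, and what is the energy of the whole reaction?

For the numbers, unless something else is named, an energy here is an electronic energy at B3LYP-D3(BJ)/def2-SVP in the gas phase and a barrier is counted from the separated molecules. The calculation assigns this step a barrier that comes to 10.5 kcal/mol above the separated molecules, in electronic energy at B3LYP-D3(BJ)/def2-SVP in the gas phase. The two sides of the reaction are separated by a reaction energy of -24.5 kcal/mol between the separate, relaxed molecules of the two sides, in electronic energy at B3LYP-D3(BJ)/def2-SVP in the gas phase.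

Next comes the same basis set with the dispersion term left out. The step there has a barrier that comes to 18.3 kcal/mol above the separated molecules, in electronic energy at B3LYP/def2-SVP//B3LYP-D3(BJ)/def2-SVP in the gas phase. For the reaction as a whole there is a reaction energy of -17.6 kcal/mol between the separate, relaxed molecules of the two sides, in electronic energy at B3LYP/def2-SVP//B3LYP-D3(BJ)/def2-SVP in the gas phase. At B3LYP-D3(BJ)/def2-SVP, in electronic energy, the D3(BJ) dispersion term lowers the barrier, counted from the separated molecules, by 7.8 kcal/mol.

What does M06-2X/6-311+G(d,p) give for this saddle point? The step has a barrier that comes to 16.5 kcal/mol above the separated molecules, in electronic energy at M06-2X/6-311+G(d,p)//B3LYP-D3(BJ)/def2-SVP in the gas phase. The reaction comes out with a reaction energy of -28.8 kcal/mol between the separate, relaxed molecules of the two sides, in electronic energy at M06-2X/6-311+G(d,p)//B3LYP-D3(BJ)/def2-SVP in the gas phase. Set against B3LYP-D3(BJ)/def2-SVP, M06-2X/6-311+G(d,p)//B3LYP-D3(BJ)/def2-SVP raises the barrier, counted from the separated molecules, by 6.0 kcal/mol; both barriers are in electronic energy in the gas phase.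

And what of the remaining basis set, at M06-2X/def2-TZVP? The step has a barrier that comes to 20.0 kcal/mol above the separated molecules, in electronic energy at M06-2X/def2-TZVP//B3LYP-D3(BJ)/def2-SVP in the gas phase. The reaction comes out with a reaction energy of -24.5 kcal/mol between the separate, relaxed molecules of the two sides, in electronic energy at M06-2X/def2-TZVP//B3LYP-D3(BJ)/def2-SVP in the gas phase. Set against B3LYP-D3(BJ)/def2-SVP, M06-2X/def2-TZVP//B3LYP-D3(BJ)/def2-SVP raises the barrier, counted from the separated molecules, by 9.5 kcal/mol; both barriers are in electronic energy in the gas phase.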